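`COC(=O)[C:5]1=[C:8](Br)[N:4](C)[C:10](=[O:1])[C:6]1=[O:2]`

The reactant is a five-membered ring with two neighbouring carbonyl groups. C10 carries O1 and is bonded to N4 and to C6, while C6 carries O2 and is bonded to C5. N4 bears a methyl group, C8 bears the bromine, and C5 bears the methyl ester group, with a double bond between C5 and C8. The reaction as drawn is `COC(=O)[C:5]1=[C:8](Br)[N:4](C)[C:10](=[O:1])[C:6]1=[O:2]>>COC(=O)[C:5](/[C:8](Br)=[N:4]/C)=[C:6]=[O:2].[C-:10]#[O+:1]`.

As drawn, from left to right, this step is a loss of carbon monoxide from a pyrrole-2,3-dione to an imidoylketene.

C10 leaves with O1. The two bonds that break are N4-C10 and C10-C6. On the open chain, N4-C8 rises to a double bond, C5-C6 rises to a double bond, and C5-C8 drops to a single bond, while in the departing carbon monoxide C10-O1 rises to a triple bond. That leaves C6 and O2 as the end of the ketene, with the imine carbon C8 still holding its bromine.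

The forecaster reasoned that the ring would hold no stored energy to pay for the two cleavages. Turning a ketone into a ketene and an amide into an imine should be costly. The forecaster thought that the conjugated open product and the strong bond of carbon monoxide would pay back some of that cost. Splitting one molecule into two should still leave the electronic energy uphill. Both bonds to C10 would have to stretch at once, and the forecaster mistakenly thought that the ring, which is already essentially flat, would have to flatten toward the ketene. The forecaster judged that strong heating would be needed for this loss of carbon monoxide, and it inferred from that heat how high the barrier would be.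

How high is the climb that lets carbon monoxide go? For the count itself, barriers are counted from the reactant at its lowest located minimum; unless something else is named they are given in electronic energy, in the gas phase, at ωB97M-V/def2-TZVP//B3LYP-D3(BJ)/def2-SVP. The saddle point of this step stands at a 39.6 kcal/mol barrier in electronic energy above the reactant at its lowest located minimum at ωB97M-V/def2-TZVP//B3LYP-D3(BJ)/def2-SVP in the gas phase. The blind forecast of 33.0 kcal/mol for the barrier in electronic energy above the reactant at its lowest located minimum at ωB97M-V/def2-TZVP//B3LYP-D3(BJ)/def2-SVP in the gas phase came out 6.6 kcal/mol too low.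

Tracing the path back from the saddle point gives a starting point of its own, and from there the calculation has a 39.6 kcal/mol barrier in electronic energy above the minimum at the reactant end of the path at ωB97M-V/def2-TZVP//B3LYP-D3(BJ)/def2-SVP in the gas phase.

The same structures can also be scored by other methods. Keeping the structures of the saddle point and of the minima on both sides as B3LYP-D3(BJ)/def2-SVP gave them, the barrier in electronic energy above the reactant at its lowest located minimum in the gas phase is 41.0 kcal/mol at B3LYP-D3(BJ)/def2-SVP, 36.3 kcal/mol at B3LYP-D3(BJ)/def2-TZVP, 43.0 kcal/mol at ωB97X-D/def2-TZVP and 39.6 kcal/mol at ωB97M-V/def2-TZVP. Starting from the method that built the geometries, going from B3LYP-D3(BJ)/def2-SVP to B3LYP-D3(BJ)/def2-TZVP//B3LYP-D3(BJ)/def2-SVP, in electronic energy in the gas phase, lowers the barrier, counted from the reactant at its lowest located minimum, by 4.7 kcal/mol. On the same starting method, going from B3LYP-D3(BJ)/def2-SVP to ωB97X-D/def2-TZVP//B3LYP-D3(BJ)/def2-SVP, in electronic energy in the gas phase, raises the barrier, counted from the reactant at its lowest located minimum, by 2.0 kcal/mol.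

That leaves the question of where the step ends up. The step shows a 23.3 kcal/mol reaction energy in electronic energy between the separate, relaxed molecules of the two sides at ωB97M-V/def2-TZVP//B3LYP-D3(BJ)/def2-SVP in the gas phase. The blind forecast of 6.0 kcal/mol for the reaction energy in electronic energy between the separate, relaxed molecules of the two sides at ωB97M-V/def2-TZVP//B3LYP-D3(BJ)/def2-SVP in the gas phase came out 17.3 kcal/mol too low. The path has a 21.2 kcal/mol reaction energy in electronic energy between the minima at the two ends of the path at ωB97M-V/def2-TZVP//B3LYP-D3(BJ)/def2-SVP in the gas phase. The geometry method gives a 28.5 kcal/mol reaction energy in electronic energy between the minima at the two ends of the path at B3LYP-D3(BJ)/def2-SVP in the gas phase.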